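Look at the step on the board today: `[C@@H]1(N)CC=C(O[C@@H]1O[C@H]1[C@@H]([C@H]([C@H](N)C[C@@H]1N)O)O[C@H]1[C@H](O)[C@H](O)[C@@H](CO)O1)C[NH2+:2][C@:7](OC(C)(C)C)(Oc1ccccc1)[O-:8].[c:3]1(=[O:6])[nH:1]cccc1>>[C@H]1([C@@H](O)[C@H]([C@@H](O1)O[C@H]1[C@H](O[C@H]2OC(C[NH:2][C@:7](OC(C)(C)C)(Oc3ccccc3)[OH:8])=CC[C@H]2N)[C@H](C[C@@H](N)[C@@H]1O)N)O)CO.c1c[c:3]([OH:6])[n:1]cc1`.

The forecaster reasoned that the charges on N2 and O8 should be very poorly stabilized in the gas phase. What can you read off the drawing yourself? In the substrate, C7 bears O8, N2, a tert-butoxy group and a phenoxy group. O8 carries a formal negative charge, and N2 carries H2 and a formal positive charge. The pyridone has H1 on N1 and O6 on C3. Two bonds form, O8-H1 and H2-O6, and two bonds break, N2-H2 and N1-H1. In the products, O8 carries the former H1 and O6 carries the former H2.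

As drawn, the step is a proton relay by way of 2-pyridone which converts a zwitterionic tetrahedral adduct into the neutral form.

What would you conclude from those structures? The forecaster argued that O8 should be a strong base. It reasoned that the ammonium at N2 should be a fairly strong acid because C7 should feel the pull of three electronegative oxygens. The forecaster concluded that neutralizing the two charges should be strongly downhill even after paying for the tautomerization of the pyridone. That should mean an early transition state and an easy climb.

How would the two protons share the work? The forecaster pictured the two transfers as concerted but asynchronous. It judged O8 to be the strongest base present, so H1 should move first. The forecaster reasoned that this motion should make O6 increasingly anionic. Only then should O6 be basic enough to pull H2 from N2. At the saddle point H2 should still belong to N2, with N2-H2 only moderately stretched. The forming H2-O6 bond should still be long.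

What does the calculation say? Numbers mean gas-phase free energy (Grimme's treatment of low modes, at 298 K and 1 atm), measured from the starting minimum; in that minimum the molecules form a single complex. The energies and structures come from a neural network potential, OrbMol v2.

For the whole step the calculation records a reaction energy of -3.5 kcal/mol from start to end of the path, with the products together as one complex. And how high is the climb? The reactants face a barrier that comes to 2.2 kcal/mol. The blind forecast of 3.0 kcal/mol for the barrier lies 0.8 kcal/mol over the calculated value. The barrier counts from a single conformer and arrangement of the partners, and a lower one is not ruled out.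

Now the bonds. Among the reactants you meet N2-H2 measuring 1.05 Å at the start of the path, alongside N1-H1 measuring 1.04 Å at the reactant end of the path. In the products you read O8-H1 measuring 1.00 Å at the end of the path and H2-O6 measuring 0.99 Å at the end of the path.

What lies between those two pictures? Begin with H1. The saddle point shows N1-H1 of length 1.14 Å in the transition structure and O8-H1 measuring 1.38 Å at the saddle. Wiberg bond orders were computed with GFN2-xTB. For those two bonds you get an N1-H1 bond order of 0.62 at the saddle and an O8-H1 bond order of 0.26. Next come the carbon-oxygen bonds at C7 and C3, with a C7-O8 bond order of 1.19 and an O6-C3 bond order of 1.32.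

And H2? Here the structure carries an N2-H2 bond order of 0.39 and an H2-O6 bond order of 0.47. Now take the distances around this proton, beginning on the oxygen side, where you read H2-O6 measuring 1.19 Å at the transition state. The guess of 1.45 Å for H2-O6 is 0.26 Å longer than the calculated value. On the nitrogen side comes N2-H2 measuring 1.33 Å at the saddle. The forecast of 1.14 Å for N2-H2 is 0.19 Å shorter than the calculated value. The guess that H1 would move first does not hold, since at the saddle H2 is further along in its transfer than H1. The potential aims to copy ωB97M-V with def2-TZVPD. The energy of the saddle point was lowered by three tenths of a kcal/mol, a correction fitted to DFT on related steps.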